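What happens when this small sulfur compound meets the unsaturated aldehyde, and how high is the barrier?

Let us begin with the drawing and read it atom by atom: `[CH2:7]=[S+:3][O-:8].C[C:5](C)=[CH:1]C=O>>C[C:5]1(C)[CH2:7][S:3][O:8][C@@H:1]1C=O`. The left-hand molecule, `[CH2:7]=[S+:3][O-:8]`, is a chain of three atoms. At one end sits C7, a methylene end with two hydrogens, joined by a double bond to S3. S3 bears the positive formal charge and is joined by a single bond to O8, which bears the negative formal charge and has no further neighbour. The right-hand molecule, `C[C:5](C)=[CH:1]C=O`, has its carbon-carbon double bond between C5 and C1. Two methyl groups sit on C5. C1 carries one hydrogen and the aldehyde group.

Now look at the product, `C[C:5]1(C)[CH2:7][S:3][O:8][C@@H:1]1C=O`, and ask what is bonded to what. Its ring has five members, running C5, C7, S3, O8, C1 and back to C5. So each end of the three-atom chain has found one carbon of the double bond. The methylene end lands on the carbon with the two methyl groups, and the oxygen lands on the carbon with the aldehyde group. C7-C5 forms and O8-C1 forms, two new bonds in the same step. C7-S3 drops to a single bond, and C5-C1 drops to a single bond. S3-O8 is drawn as a single bond on both sides. The formal charges on S3 and O8 are gone in the product, C5 has four carbon neighbours, and C1 is a stereocentre. At the saddle point the reacting atoms form a ring of five atoms, and the shape there is exo, with the aldehyde's carbonyl group s-cis to the reacting C5-C1 double bond. What remains is the cost of getting there.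

No structure was relaxed in a solvent: each number there rests on single points at the gas-phase geometries and is set against the gas phase; energies are electronic, at B3LYP-D3(BJ)/def2-SVP, the barrier counted from the complex of the two partners; 0.5 kcal/mol or less counts as about the same. The calculation finds a barrier of 18.0 kcal/mol in the gas phase for closing this ring. The conductor-like model leaves the barrier unchanged to the tenth of a kcal/mol in acetonitrile and leaves it unchanged to the tenth of a kcal/mol in toluene: both count as about the same as in the gas phase. SMD lowers the barrier by 0.7 kcal/mol in acetonitrile and lowers it by 0.5 kcal/mol in toluene: the second counts as about the same as in the gas phase. Between the conductor-like model and SMD the barrier differs most for acetonitrile: by 0.7 kcal/mol, SMD's being the lower. C1 keeps its hydrogen and its aldehyde group through the step, and C5 keeps both methyl groups. By charge is meant the IAO charge. The labelled atoms are C7, S3 and O8 of the three-atom chain and C5 and C1 of the drawn double bond, and at them C7-C5 and O8-C1 form, and C7-S3 and C5-C1 each drop to a single bond. At the transition state the labelled atoms bear 0.51 e less charge, signs aside, than at the reactant end of the path. In every 100 steps computed alike whose labelled atoms bear over 0.10 e less charge, signs aside, at the transition state, acetonitrile in the conductor-like model lowers the barrier in 30, raises it in 35 and leaves it about the same in 35: this step belongs to the 35 with about the same barrier; in SMD acetonitrile lowers this step's barrier. Oxidised sulfur needs a larger basis than def2-SVP. This step's gas-phase barrier is better taken from ωB97M-V/def2-TZVP, which on the same geometries gives 27.0 kcal/mol.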